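Look at what sits around the reacting atoms in this reaction: `C[C@@H:8]1C(=O)[NH:6][CH:3]=[CH:5]1>>C[C:8]1=[CH:5][CH:3]=[N:6]C1=O.[H][H]`. The ring on the left has five atoms: C8, the carbonyl carbon, N6, C3 and C5. C8 carries a methyl group and the hydrogen H8, and its ring neighbours are the carbonyl carbon and C5. N6 carries the hydrogen H6, and its ring neighbours are the same carbonyl carbon and C3. You can see, then, that the carbonyl group stands next to both atoms that hold a reacting hydrogen. C3 and C5 each bear a hydrogen of their own and share the ring's carbon-carbon double bond.

What leaves? H8 and H6 leave the ring as `[H][H]`; what remains is `C[C:8]1=[CH:5][CH:3]=[N:6]C1=O`. Count the changes with me. Two bonds break, C8-H8 and N6-H6, and one forms, H8-H6. The ring rewrites its bonds as well: C8-C5 rises to a double bond, C5-C3 drops to a single bond, and C3-N6 rises to a double bond. The methyl group stays on C8, and the carbonyl group keeps its place in the ring.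

What do you need to find out? How many stages does the path have? How high is its barrier? Where on the path does the transition state stand? And do C8-H8 and N6-H6 change together, or one after the other?

One convention for all that comes: energies are given in electronic energy at B3LYP-D3(BJ)/def2-SVP in the gas phase, unless something else is named, and a barrier is counted from the minimum at the reactant end of the path. And for the bonds, the bond orders are of Wiberg's kind, in the IAO basis.

Take the questions in turn. How many stages? The path has a single stage. How high is the climb? The calculation gives a barrier of 84.7 kcal/mol in electronic energy above the minimum at the reactant end of the path at B3LYP-D3(BJ)/def2-SVP in the gas phase. Beside it stands a barrier of 86.6 kcal/mol in electronic energy above the minimum at the reactant end of the path at ωB97M-V/def2-TZVP//B3LYP-D3(BJ)/def2-SVP in the gas phase.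

Where is the top of that climb? The transition state lies at 41% of the stretch of the path in which the bonds change. And how does it stand among the bond changes? Judged by how far the bond changes have come, the transition state is central.

Now turn to the two bonds that tie the hydrogens to the ring. How do they compare at the top? At the transition state, C8-H8 and N6-H6 are about equally far along, and along the path C8-H8 and N6-H6 change together.

Walk on along the path beyond the transition state. Watch the distance between the two hydrogens, and the distance from each hydrogen to its ring atom. In the calculation, at 50% of the stretch of the path in which the bonds change the electronic energy at B3LYP-D3(BJ)/def2-SVP in the gas phase is 82.6 kcal/mol above the minimum at the reactant end of the path, with H8-H6 at 0.93 Å (bond order 0.57), C8-H8 at 1.66 Å (0.26), N6-H6 at 1.54 Å (0.27).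

Stay with the same three bonds. What links the two hydrogens now, and what still ties each of them to the ring? Next, at 95% of that stretch the energy is 62.2 kcal/mol, with H8-H6 at 0.79 Å (bond order 0.90), C8-H8 at 2.10 Å (0.04), N6-H6 at 1.99 Å (0.05).

Mind you, at 95% of that stretch the path is not yet at its end: the energy there lies 16.1 kcal/mol above the minimum at the product end of the path. The step has a reaction energy of 46.1 kcal/mol in electronic energy between the minima at the two ends of the path at B3LYP-D3(BJ)/def2-SVP in the gas phase.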